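`C/[CH:5]=[CH:3]/[CH:1]=[CH:6]/C=O.FC(F)[CH:9]=[O:7]`

Let us start at C6, the one position we vary: it carries a formyl group, a methoxymethyl group, a methoxy group or an acetoxy group, and these four groups give us our four members. We draw the formyl member in full, with labels on the reacting atoms: `C/[CH:5]=[CH:3]/[CH:1]=[CH:6]/C=O.FC(F)[CH:9]=[O:7]>>C[C@H:5]1[CH:3]=[CH:1][C@@H:6](C=O)[O:7][C@@H:9]1C(F)F`. The other three dienes go up beside it as `C/[CH:5]=[CH:3]/[CH:1]=[CH:6]/COC`, `C/[CH:5]=[CH:3]/[CH:1]=[CH:6]/OC` and `C/[CH:5]=[CH:3]/[CH:1]=[CH:6]/OC(C)=O`, and each of them meets the same partner, `[O:7]=[CH:9]C(F)F`. The labels carry over from member to member: C5, C3, C1 and C6 run along the diene, and C9 and O7 are the carbon and the oxygen of the partner's carbonyl group.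

What do all four share? Two bonds form, C5-C9 and C6-O7, and the reacting atoms make up a ring of six atoms: C5, C3, C1, C6, O7 and C9. Looking from the drawn reactants to the drawn product, C3-C1 rises to a double bond. C5-C3 drops to a single bond, C1-C6 drops to a single bond, and C9-O7 drops to a single bond.

Now we mark what differs. The one difference sits on C6, the diene carbon that takes up O7. The other end of the diene, C5, bears a methyl group in every member and takes up C9. So the varied group stands directly on a reacting atom, on the carbon of the new C6-O7 bond, at the opposite end of the diene from C5. If we read only the atom bound directly to C6, the members fall into two pairs. In the formyl and methoxymethyl members that atom is a carbon, and in the methoxy and acetoxy members it is an oxygen. Within the carbon pairing, the formyl carbon has a double bond to its own oxygen, while the methoxymethyl carbon is a methylene that leads on to an oxygen and a methyl group. Within the oxygen pairing, the oxygen on C6 carries a methyl group in the methoxy member and a carbonyl carbon in the acetoxy member.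

Two questions go on the board. How high is the climb for each member? And which other quantity changes from member to member along with that climb?

We need one convention before any energy appears. Unless something else is named, an energy here is an electronic energy at ωB97M-V/def2-TZVP on geometries from B3LYP-D3(BJ)/def2-SVP in the gas phase and a barrier is counted from the separated molecules. The calculation now sets the four side by side: in rising order of the barrier in electronic energy above the separated molecules at ωB97M-V/def2-TZVP//B3LYP-D3(BJ)/def2-SVP in the gas phase: the methoxy member, 15.2 kcal/mol; the acetoxy member, 17.2 kcal/mol; the methoxymethyl member, 19.4 kcal/mol; the formyl member, 26.2 kcal/mol. The four climbs span a range of 11.0 kcal/mol between the lowest and the highest value of the barrier in electronic energy above the separated molecules at ωB97M-V/def2-TZVP//B3LYP-D3(BJ)/def2-SVP in the gas phase in the series.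

Next we look inside the transition states. The bond orders are of Wiberg's kind, in the IAO basis and the charges are IAO charges, at B3LYP-D3(BJ)/def2-SVP. How far has each new bond come in each member? We begin with the formyl member, the one drawn in full. C5-C9 has covered 48% of the way to its product bond order at the transition state of the formyl member, and C6-O7 has covered 36% of the way to its product bond order. For its position on the path, the transition state of the formyl member is central.

The methoxymethyl group comes next on the board. C5-C9 has covered 44% of the way to its product bond order at the transition state of the methoxymethyl member, and C6-O7 has covered 33% of the way to its product bond order. In the calculation, the transition state of the methoxymethyl member is early.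

We turn to the two members with oxygen on C6. C5-C9 has covered 47% of the way to its product bond order at the transition state of the methoxy member, and C6-O7 has covered 26% of the way to its product bond order. At the transition state of the methoxy member, C6-O7 is less advanced than C5-C9, and the transition state of the methoxy member is early. Then we write up the acetoxy group. C5-C9 has covered 45% of the way to its product bond order at the transition state of the acetoxy member, and C6-O7 has covered 30% of the way to its product bond order. Its place on the path completes the set: the transition state of the acetoxy member is early.

Now the reaction energies. In rising order of the reaction energy in electronic energy between the separate, relaxed molecules of the two sides at ωB97M-V/def2-TZVP//B3LYP-D3(BJ)/def2-SVP in the gas phase: the acetoxy member, -37.3 kcal/mol, and the methoxy member, -36.4 kcal/mol, about the same; the methoxymethyl member, -32.8 kcal/mol; the formyl member, -25.8 kcal/mol. Does the reaction energy go along with the barrier here? Among the four members, in every pair that differs in both, the lower barrier in electronic energy above the separated molecules at ωB97M-V/def2-TZVP//B3LYP-D3(BJ)/def2-SVP in the gas phase goes with the lower reaction energy between the separate, relaxed molecules of the two sides; in one further pair the barrier differs though the reaction energy does not.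

Next come the charges at the transition state, starting with C6, the carbon that bears the varied group. In rising order of the charge on C6 at the transition state: the formyl member, -0.05 e; the methoxymethyl member, 0.01 e; the acetoxy member, 0.19 e, and the methoxy member, 0.20 e, about the same. Does the charge on C6 at the transition state go along with the barrier here? Among the four members, in every pair that differs in both, the lower barrier in electronic energy above the separated molecules at ωB97M-V/def2-TZVP//B3LYP-D3(BJ)/def2-SVP in the gas phase goes with the more positive charge on C6 at the transition state; in one further pair the barrier differs though that charge does not.

We move over to O7, the partner's oxygen. In rising order of the charge on O7 at the transition state: the methoxy member, -0.49 e; the acetoxy member, -0.46 e, and the methoxymethyl member, -0.46 e, about the same; the formyl member, -0.43 e. Does the charge on O7 at the transition state go along with the barrier here? Among the four members, in every pair that differs in both, the lower barrier in electronic energy above the separated molecules at ωB97M-V/def2-TZVP//B3LYP-D3(BJ)/def2-SVP in the gas phase goes with the more negative charge on O7 at the transition state; in one further pair the barrier differs though that charge does not.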